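How high is the barrier when a ruthenium hydride complex meets a ketone that carries a sulfinyl group? The drawing runs from the ketone and the hydride complex to the alcohol and the ruthenium complex stripped of both hydrogens: `C[C@@H]([S@+]([O-])c1ccc(Cl)cc1)[C:6](c1ccccc1)=[O:1].[RuH:3]<-1<-2<-3<-4<-5<-6(<-[cH]7[c]1(C)[cH]5[c]4(C)[cH]3[c]27C)[N](CC[NH2:5]6)S(=O)(C)=O>>C[C@@H]([S@+]([O-])c1ccc(Cl)cc1)[C@@H:6](c1ccccc1)[OH:1].[Ru:3]<-1<-2<-3<-4<-56([N](S(=O)(C)=O)CC[NH:5]6)<-[c]6([cH]1[c]2(C)[cH]3[c]4([cH]65)C)C`. The step is the reduction of a carbonyl group by a ruthenium hydride and the amine bound beside it. The ligands on Ru3 at the start include mesitylene and a mesylated ethylenediamine. The neural network potential OrbMol v2 yielded energies and coordinates. Ru3 holds H3 and N5, H5 sits on N5, and O1 sits on C6 of the ketone, which carries a phenyl ring and a carbon bearing a methyl group and a chlorophenyl sulfinyl group. As drawn, C6-H3 and O1-H5 form while Ru3-H3 and N5-H5 break. The two molecules lie together as one complex at the start and at the end.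

The forecaster was given the structures, the type of step, the method and a remark on the start, and no number. The forecaster reasoned that the hydride H3 and the acidic H5 could move in one concerted, outer-sphere step through a six-membered ring, with the ketone staying off the metal. It judged the arene a firmly held, electron-rich spectator that helped push the hydride away. It weighed the mesyl group as a double-edged withdrawing group, making H5 more acidic and letting that nitrogen donate into the metal afterwards, while making H3 somewhat less hydridic. It took the ketone to be activated by the sulfinyl group, whose polar oxygen offered extra contacts, and with N5-H5 probably already held to O1 in the reactant form it expected a modest barrier. It expected a slightly uphill energy change, since the new bonds paid for the broken ones while the unsaturated metal fragment gained only partial relief from nitrogen donation and a retained hydrogen bond from the alcohol. The forecaster also reasoned that the hydride led, that the proton followed asynchronously, and that the activated carbonyl pointed to a fairly early saddle point.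

The calculation answers in turn, geometry first. At this saddle point the hydride is in motion, and the proton is still on nitrogen. C6-H3 is 1.47 Å in the transition state, and Ru3-H3 stands at 1.75 Å at the saddle point. For C6-H3 in the transition structure the forecast was 1.55 Å, 0.08 Å too long. On Ru3-H3 at the transition state the forecaster named 1.71 Å, which is 0.04 Å too short. At the saddle point O1-H5 reads 1.66 Å, and N5-H5 is 1.04 Å in the transition state. At the transition state O1-C6 measures 1.27 Å, and Ru3-N5 stands at 2.12 Å at the saddle point. The angle Ru3-H3-C6 measures 149° in the transition state, and the angle N5-H5-O1 is 156° in the transition state. No bond lengths are given for the start and the end, as too few were checked. The path runs through to the alcohol, and it is less sure that no ion pair, with the hydride alone moved, lies on the way behind a saddle point of its own.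

OrbMol v2 approximates ωB97M-V/def2-TZVPD; a small network taught at this level on similar steps corrected the electronic energies. Zero-point energy is left out of the electronic energies, and a hydrogen moves in this step. Energies are gas-phase electronic energy, counted from the starting form. The answer to the question is a barrier that comes to 9.9 kcal/mol. Only one starting conformer and arrangement of the partners was followed. The second minimum sits 10.1 kcal/mol below the first, and the profile gives 20.0 kcal/mol for the reverse step. The guess for the barrier, 10.0 kcal/mol, ended up 0.1 kcal/mol too high. For end minus start the forecast stood at 3.0 kcal/mol, 13.1 kcal/mol too high.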